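`CC(N)/[C:4](O)=[C:5](\[OH:7])[CH3:1]`

What happens to the methyl group on C5 in this step, and how high is the barrier?

Begin with the groups on and next to the reacting atoms, read off the drawing `CC(N)/[C:4](O)=[C:5](\[OH:7])[CH3:1]>>[H]/[O+:7]=[C-:5]\[C:4](O)(C(C)N)[CH3:1]`: C4 carries a hydroxyl group and a side chain whose attached carbon bears an amino group and a methyl group, while C5 carries the hydroxyl group of O7 and the methyl group C1. The bonds that change in this step: a carbon-carbon bond forms, a carbon-carbon bond breaks, a carbon-oxygen single bond becomes a double bond and a carbon-carbon double bond becomes a single bond; the members of its class, steps that start from one molecule, drawn from a public data set and recomputed here, share this pattern. The sorting looks at the changing bonds and at which of them share an atom, at nothing beyond in the molecule; the members hold up to 10 non-hydrogen atoms.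

The reactant is a neutral open chain with a double bond between C4 and C5, a hydroxyl group on each end of that double bond, and no formal charge on any atom. C1 starts out bonded to C5. C1-C5 breaks and C1-C4 forms, so the methyl group passes between two neighbouring carbons. C4-C5 drops to a single bond, and C5-O7 rises to a double bond. At the saddle point, C1, C4 and C5 form a ring of three atoms, with O7 outside it. In the product, C4 is bonded to four groups: its hydroxyl group, the side chain, the methyl group C1 and C5. C5 has two neighbours, C4 and O7, and is drawn with a formal negative charge, while O7, bonded to its hydrogen, is drawn with a formal positive charge.

The two barriers are taken from the minimum at the reactant end of the path; one level serves throughout, B3LYP-D3(BJ)/def2-SVP, for geometries and harmonic frequencies too; free energies are for an ideal gas at 1 atm, 298.15 K; in this class one molecule passes through the saddle point. A free energy of activation holds more than the electronic barrier: the changes in zero-point energy and thermal enthalpy, and the entropy change times minus the temperature. This step's barrier is 74.6 kcal/mol in electronic energy and 74.5 kcal/mol in free energy: a correction of -0.1 kcal/mol. Among 65 steps of this class the correction runs from -2.2 kcal/mol to -0.6 kcal/mol in four cases of five, with -1.3 kcal/mol as its median; the step told here lies over that range. Taking 1.3 kcal/mol off the electronic barrier of each of these steps gave the one in free energy to within 0.9 kcal/mol in at least four cases in five: the margin to keep. For this step the median correction gives 73.3 kcal/mol, the computed barrier 74.5 kcal/mol: a gap of 1.2 kcal/mol, outside the margin.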